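`[cH:1]1[cH:2][n:11][n:9][cH:6][n:8]1.CC(=O)[C:4](C)=[CH2:3]>>CC(=O)[C@:4]1(C)[C@@H:6]2[N:9]=[N:11][C@@H:2]([CH:1]=[N:8]2)[CH2:3]1`

`[cH:1]1[cH:2][n:11][n:9][cH:6][n:8]1.C[Si](C)(C)[C:4](C)=[CH2:3]>>C[Si](C)(C)[C@@:4]1(C)[C@H:6]2[N:9]=[N:11][C@H:2]([CH:1]=[N:8]2)[CH2:3]1`

One class holds both reactions shown: taken from left to right as drawn, either one is a Diels-Alder reaction of an azine with an alkene or allene.

The acetyl member and the trimethylsilyl member differ in one group: the acetyl member carries an acetyl group where the trimethylsilyl member carries a trimethylsilyl group. On the left-hand side of each stand two molecules: the same six-membered ring of three carbon and three nitrogen atoms, and an alkene. In the alkene, C3 is the methylene end of the double bond, and C4 is the end that bears the changed group beside a methyl group. On the right-hand side of each stands a single bridged molecule. It has two bonds that the left-hand side lacks: C2-C3 forms, and C6-C4 forms. No link between atoms is gone. C3-C4 drops to a single bond, as do C2-N11, N9-C6, C1-C2 and C6-N8. N11-N9 rises to a double bond, and so does C1-N8. C2 and C6 are now joined through C3 and C4, through N11 and N9, and through C1 and N8. The changed group stands on C4 on both sides, directly on an atom whose bonds change: on the left at an end of the double bond, on the right at a ring atom bonded to C6.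

Structures are not part of the comparison: reactants and products are those optimised at B3LYP-D3(BJ)/def2-SVP for both levels; right-hand side less left-hand side, taken between the separate, relaxed molecules of the two sides: that is either member's reaction energy; a difference of 1.0 kcal/mol or less is too close to call; above that, the lower reaction energy is the more negative or less positive one; the four reaction energies are electronic energies, computed for the gas phase.

The acetyl member has a reaction energy of -13.2 kcal/mol at M06-2X/def2-TZVP, the trimethylsilyl member one of -14.5 kcal/mol; the difference comes to 1.3 kcal/mol, and the lower value belongs to the trimethylsilyl member.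

At ωB97M-V/def2-TZVP, -16.3 kcal/mol is computed as the reaction energy of the acetyl member, -17.2 kcal/mol as that of the trimethylsilyl member; with a difference of 0.9 kcal/mol no lower member is named.

On paper, the trimethylsilyl member's reaction forwards and the acetyl member's backwards add up to an exchange, whose energy is the trimethylsilyl member's reaction energy less the acetyl member's.

As the level changes, the acetyl member's reaction energy shifts by -3.1 kcal/mol, the trimethylsilyl member's by -2.7 kcal/mol: the difference goes from -1.3 kcal/mol to -0.9 kcal/mol, a change of 0.4 kcal/mol.

For this class the count runs over 319 pairs, which draw on 277 reactions: by size, reaction energies shift by 2.9 kcal/mol in the median and differences change by 0.3 kcal/mol; eight in ten differences change by no more than 0.7 kcal/mol; a lower member can be named at M06-2X/def2-TZVP in 234 pairs: at ωB97M-V/def2-TZVP the same member is lower in 206, the other in none, and the call is too close in 28; the pairs counted for the class include this pair.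

Looking ahead to the next pair of this class, carry the difference at M06-2X/def2-TZVP over unchanged; eight times out of ten the difference at ωB97M-V/def2-TZVP lies within 0.7 kcal/mol of that; the ranking is kept in 206 of 234 ranked pairs; single reaction energies are shifted at least twice as much, 2.9 kcal/mol against 0.3 kcal/mol in the median; whether either level is right in itself, these counts do not say.

Held against that rule, this pair's difference changes by 0.4 kcal/mol, within the rule's 0.7 kcal/mol; at M06-2X/def2-TZVP the lower reaction energy belongs to the trimethylsilyl member; at ωB97M-V/def2-TZVP the call is too close.

How often such an estimate holds was counted on some computed cases of the class; for further cases it may hold less often.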